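`c1cc(-c2ccoc2)[n:3][c:6]([N:7]=[N+:4]=[N-:8])c1>>c1cc(-c2ccoc2)[n:3]2[n:8][n:4][n:7][c:6]2c1`

`Fc1c(F)c(F)c(-c2ccc[c:6]([N:7]=[N+:4]=[N-:8])[n:3]2)c(F)c1F>>Fc1c(F)c(F)c(-c2ccc[c:6]3[n:7][n:4][n:8][n:3]23)c(F)c1F`

The two reactions drawn here belong to one class: read from left to right, each is an azide-tetrazole ring closure.

The 3-furyl member and the pentafluorophenyl member share the same working part: a pyridine ring with an azide on C6, the ring carbon right beside the ring nitrogen N3. The azide is a chain of three nitrogens. N7 is bonded to C6, N4 stands in the middle with a formal plus charge, and N8 is at the end with a formal minus charge. In both reactions the end nitrogen N8 bonds to the ring nitrogen N3, and N3-N8 is the one new bond in the drawing. No bond breaks, so each product holds exactly the atoms of its azide. C6-N7 gains double-bond character. The product is drawn with no formal charges. It has a new five-membered ring of four nitrogens and one carbon, fused to the old six-membered ring.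

The one change between the two lies on the other ring carbon bonded to N3. In the 3-furyl member that carbon carries a furan ring, joined through a ring carbon that is not bonded to the furan oxygen. In the pentafluorophenyl member it carries a benzene ring with five fluorines, joined through its one carbon without fluorine. The changed group therefore sits next to N3, an atom that takes on a new bond, and it stays on that carbon in each product.

The numbers compared are barriers at B3LYP-D3(BJ)/def2-SVP in the gas phase; no lower barrier is named where the two lie within 1.0 kcal/mol; a barrier means, for both members, the height above the reactant at its lowest located minimum; both kinds of energy are asked on one set of geometries, optimised at B3LYP-D3(BJ)/def2-SVP, with the harmonic frequencies from there; a free energy here means 298.15 K and an ideal gas at 1 atm for every molecule.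

In electronic energy one finds a barrier of 19.6 kcal/mol for the 3-furyl member and of 20.9 kcal/mol for the pentafluorophenyl member; between the two lies a gap of 1.3 kcal/mol, the 3-furyl member being the lower.

In free energy the calculation gives 20.1 kcal/mol for the 3-furyl member and 21.6 kcal/mol for the pentafluorophenyl member; the gap is 1.5 kcal/mol, and the lower barrier is the 3-furyl member's.

With the change of the kind of energy the 3-furyl member's barrier moves by +0.5 kcal/mol and the pentafluorophenyl member's by +0.7 kcal/mol; the pentafluorophenyl member's barrier less the 3-furyl member's makes a gap of +1.3 kcal/mol before the change and of +1.5 kcal/mol after, a move of 0.2 kcal/mol.

Over 424 counted pairs, made of 368 reactions of this class, barriers move by 0.3 kcal/mol in the median, gaps by 0.1 kcal/mol, each taken without its sign; in eight of ten pairs the gap moves by 0.3 kcal/mol at most; counted over the 82 pairs whose gap is called in electronic energy: the same order in free energy in 79, the other order in none, too close to call in 3; this pair is among those counted.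

If a further pair of this class is in question, what the gap is in electronic energy serves as the estimate in free energy, and 0.3 kcal/mol is what eight of ten keep within; against a gap's 0.1 kcal/mol, a barrier's own median move is 0.3 kcal/mol: twice as much or more; none of these numbers says how accurate the harmonic treatment is.

For this pair the gap's move is 0.2 kcal/mol: within the 0.3 kcal/mol of eight in ten; the 3-furyl member has the lower barrier in electronic energy and in free energy alike: the order holds.

How often such an estimate holds was counted on some computed cases of the class; for further cases it may hold less often.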